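The one bond that has to be made in `Cc1cc(C2CCC2)c[n:4][c:3]1[N:7]=[N+:2]=[N-:5]>>Cc1cc(C2CCC2)c[n:4]2[c:3]1[n:7][n:2][n:5]2` is N4-N5, and none has to be broken. On the left, N4 is a nitrogen of the six-membered ring and stands next to C3, which carries the azide chain through N7. The chain runs from N7 through N2 to N5, with a formal positive charge on N2 and a formal negative charge on N5. As drawn, from left to right, this step is an azide-tetrazole ring closure. On the right, N5 is joined to N4, and the chain has become part of a second ring. The product holds a five-membered ring fused to the six-membered ring, and the two rings share two atoms. A methyl group and a cyclobutyl group stand on the six-membered ring in both structures and carry no labels. C3-N7, N2-N7 and N2-N5 are drawn differently on the two sides. The drawing alone leaves open what this step costs and where along the path N4-N5 takes shape.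

What follows is electronic energy at B3LYP-D3(BJ)/def2-SVP in the gas phase, with each barrier counted from the minimum at the reactant end of the path, wherever nothing else is named. The charges are IAO charges and the bond orders are of Wiberg's kind, in the IAO basis. Along the path, the atoms to watch are N4 and N5: once 26% of the stretch of the path in which the bonds change lies behind, the electronic energy at B3LYP-D3(BJ)/def2-SVP in the gas phase has come to 18.3 kcal/mol above the minimum at the reactant end of the path; N4-N5 measures 2.21 Å (bond order 0.23). How high does the path go between the two structures? The top of the path comes out as a 19.8 kcal/mol barrier at B3LYP-D3(BJ)/def2-SVP in the gas phase, in electronic energy, above the minimum at the reactant end of the path, next to a 19.5 kcal/mol barrier at ωB97M-V/def2-TZVP//B3LYP-D3(BJ)/def2-SVP in the gas phase, in electronic energy, above the minimum at the reactant end of the path. Where on the way does the transition state lie? 46% of the stretch of the path in which the bonds change lies before the transition state. And how far has N4-N5 come in bond order at that point? At the transition state the forming bond stands at 36% of its change in bond order; under 40% counts as early and over 60% as late, so it is early; the per cent of the stretch measures something else, the place on the way. At what point of the stretch has N4-N5 gone through half of its change? N4-N5 reaches half of its change at 60% of the stretch of the path in which the bonds change. The path has a single stage. Back at N4 and N5, once 97% of the stretch of the path in which the bonds change lies behind, the electronic energy at B3LYP-D3(BJ)/def2-SVP in the gas phase has come to 4.8 kcal/mol above the minimum at the reactant end of the path; N4-N5 measures 1.44 Å (bond order 1.10). From the point at 97% of that stretch the energy has 5.4 kcal/mol yet to fall to the minimum at the product end of the path. The calculation gives a reaction energy of -0.6 kcal/mol at B3LYP-D3(BJ)/def2-SVP in the gas phase, in electronic energy, between the minima at the two ends of the path.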